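The bonds to make and break can be read off this drawing: `C=[CH:3][CH:7](N)[N:4]=[O:5]>>C=[CH:3]/[N+:4]([O-:5])=[CH:7]/N`. The steps of one class all share one pattern of changing bonds between the same elements; in this step a carbon-nitrogen bond forms, a carbon-carbon bond breaks, a carbon-nitrogen single bond becomes a double bond and a nitrogen-oxygen double bond becomes a single bond; the members are steps that start from one molecule, taken from a public data set and computed anew. In the steps of one class the same bonds change and the same ones share an atom; the members have at most 8 non-hydrogen atoms.

C3-N4 has to be made and C7-C3 has to be broken, and the other two changes sit on the nitrogen: C7-N4 rises to a double bond and N4-O5 drops to a single bond. The reactant is a small open-chain nitroso compound with six non-hydrogen atoms, built on one saturated carbon, C7. That carbon bears a hydrogen, an amino group, the nitroso nitrogen N4 and a vinyl group, attached through C3. C3 bears one hydrogen and a double bond to a terminal methylene carbon that has no label. N4 carries no hydrogen and no formal charge: it has its single bond to C7 and its double bond to O5. The product is a nitrone with a vinyl group on nitrogen. What is new in it is the nitrogen centre: N4, with a formal positive charge, bears C3, O5 with a formal negative charge, and a double bond to C7. C7 is now an unsaturated carbon with one hydrogen and the amino group.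

In this class one molecule passes through the saddle point; level, geometries and harmonic frequencies: B3LYP-D3(BJ)/def2-SVP, gas phase; both barriers count from the minimum at the reactant end of the path. No vibration is ever at rest; what all of them keep at absolute zero is the zero-point energy, and its change enters the barrier. In electronic energy the barrier is 32.5 kcal/mol, with zero-point energy 31.0 kcal/mol: this step's correction comes to -1.5 kcal/mol. 31 steps counted for the class: a median correction of -1.7 kcal/mol, four in five between -2.4 kcal/mol and -1.0 kcal/mol; this step's correction lies inside that range. A margin of 0.7 kcal/mol around the electronic barrier less 1.7 kcal/mol took in at least four in five of these steps: keep it for a further step. For this step the median correction gives 30.8 kcal/mol, the computed barrier 31.0 kcal/mol: a gap of 0.2 kcal/mol, inside the margin.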